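Which groups sit on or next to the reacting atoms in `COC(=O)[CH2:3][CH2:6][O:7][CH:8]=[O:4]>>COC(=O)[CH:3]=[CH2:6].[O:7]=[CH:8][OH:4]`?

As drawn, from left to right, this step is an ester pyrolysis (syn elimination of an acid from a carboxylic or carbonic ester).

On the left stands a single molecule, `COC(=O)[CH2:3][CH2:6][O:7][CH:8]=[O:4]`, a methyl ester that also carries a formate ester group. C3 bears the methyl ester group and H3. Its neighbour C6 is a methylene carbon bearing O7, the oxygen that links the formate group to the chain. O4 is the carbonyl oxygen of that group, on C8.

What stands on the right? Two molecules: `C=CC(=O)OC`, methyl acrylate, and `O=CO`, formic acid.

Which bonds are gone, and which are new? H3-C3 breaks, C6-O7 breaks, and H3-O4 forms. C3-C6 rises to a double bond, and the methyl ester group on C3 now sits on a carbon of that double bond. Inside the formate unit, O7-C8 rises to a double bond and C8-O4 drops to a single bond. At the transition state the reacting atoms form a ring of six atoms.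

For both reaction energies the reactant side's energy is taken off the product side's: a difference between the separate, relaxed molecules of the two sides; energies, geometries and harmonic frequencies alike come from B3LYP-D3(BJ)/def2-SVP, gas phase; throughout this class one molecule becomes two; free energies are for ideal gases at 298.15 K, each species at 1 atm. In electronic energy the reaction energy is 19.5 kcal/mol, in free energy 4.3 kcal/mol: this step's correction comes to -15.2 kcal/mol. -12.6 kcal/mol is the entropy term by itself: splitting one molecule into two trades vibration for translation and rotation; zero-point energy and thermal enthalpy make up the other -2.6 kcal/mol of the correction.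

Leaving the class aside and counting all 8,144 computed steps in which one molecule becomes two, none larger than 24 non-hydrogen atoms, -15.1 kcal/mol is the median correction, and from -17.1 kcal/mol to -13.3 kcal/mol lie four in five; without a class to go by, the estimate is the electronic reaction energy less 15.1 kcal/mol, give or take 2.0 kcal/mol. The margin is too narrow for some kinds of splitting, though, which take off about 18 kcal/mol. Narrowed to this class (226 counted steps) the median correction is -14.9 kcal/mol and four in five fall between -15.9 kcal/mol and -14.0 kcal/mol; the step told here stands inside that range. On a further step of the class the estimate of the reaction energy in free energy is its electronic reaction energy less 14.9 kcal/mol, give or take 1.0 kcal/mol, as far as that range reaches from the median; both margins are on the correction between the two kinds of energy, neither on the level's own error.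

For this step the coarser estimate is 4.4 kcal/mol, the computed value 4.3 kcal/mol: 0.1 kcal/mol away, inside the coarser rule's margin of 2.0 kcal/mol. By the class's rule the estimate is 19.5 kcal/mol less 14.9 kcal/mol, or 4.6 kcal/mol: a gap of 0.3 kcal/mol to the computed 4.3 kcal/mol, inside that rule's margin of 1.0 kcal/mol; of the two the rule by the count of molecules lands nearer.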